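In `[CH:3]#[N+:1][S-:5].C[C:8](C)=[CH:4]c1cccnc1>>C[C:8]1(C)[S:5][N:1]=[CH:3][C@@H:4]1c1cccnc1`, two bonds have to be made, C3-C4 and S5-C8. None has to be broken outright as drawn: C3-N1 goes from a triple to a double bond, and C4-C8 drops to a single bond.

The step drawn here, read from left to right, is a 1,3-dipolar cycloaddition of a nitrile sulfide to an alkene.

What is the one partner? `[CH:3]#[N+:1][S-:5]` is the nitrile sulfide, a chain of three heavy atoms with C3 at one end, N1 in the middle and S5 at the other end. C3 carries one hydrogen and is joined to N1 by a triple bond. N1 bears the formal positive charge and S5 the formal negative charge.

What is the other partner? `C[C:8](C)=[CH:4]c1cccnc1` is the alkene, and its double bond is C4-C8. C8 bears two methyl groups and no hydrogen. C4 bears one hydrogen and a pyridine ring. That ring is attached through a ring carbon with one further ring carbon between it and the ring nitrogen.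

Which end meets which? C3 meets C4, and S5 meets C8. The sulfur end of the nitrile sulfide goes to the carbon with the two methyl groups. The carbon end, with its hydrogen, goes to the carbon with the pyridine ring.

What does the product look like? `C[C:8]1(C)[S:5][N:1]=[CH:3][C@@H:4]1c1cccnc1` is a five-membered ring of three carbons, one nitrogen and one sulfur, with the sulfur and the nitrogen bonded to each other. Read around by labels, the ring runs from C8 through S5, N1, C3 and C4 back to C8. N1 and C3 share a double bond, and the formal charges are gone.

What does each carbon hold in the product? C8 holds its two methyl groups, S5 and C4. C4 holds its hydrogen, the pyridine ring, C3 and C8. These are four different neighbours, and the product is drawn with one configuration at C4. C3 holds its hydrogen, C4 and N1.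

What stays untouched? S5 stays bonded to N1 through the step, the methyl groups stay on C8, and the pyridine ring stays on C4.

How far a bond has come means the share that it has made of its change in Wiberg bond order between the path's two ends; energies are electronic, at B3LYP-D3(BJ)/def2-SVP, in the gas phase, counted from the complex of the two partners. The step has a barrier of 13.8 kcal/mol and a reaction energy of -35.5 kcal/mol. The saddle point has C3-C4 at 2.20 Å (bond order 0.29) and S5-C8 at 2.86 Å (bond order 0.22).

At the saddle point the two forming bonds have come 27% of their way on the mean; its class, 410 steps computed alike, has a median of 27%, with eight of ten from 22% to 32%: this step lies inside that span. These steps split at their median reaction energy, -33.6 kcal/mol: the more downhill half has its saddle points at a median of 26%, the other half at 29%: in this class the bonds have come less far at the saddle points of the more downhill steps; this step is of the more downhill half. Beside two other classes computed alike, from the most downhill on, each with its median reaction energy and the median of how far the bonds have come at its saddle points: this step's class, 410 steps: -33.6 kcal/mol, 27%; a ring closure of an alpha-diazoimine to a 1,2,3-triazole, 54 steps: -22.4 kcal/mol, 20%; an electrocyclic ring opening of a cyclobutene, 210 steps: -9.5 kcal/mol, 45%. Eight of ten or more of the steps of this step's class keep within 5 points of its median; allow for as much on a next step of the class; less far the more downhill that next step is. With the geometries unchanged, a better level, ωB97M-V/def2-TZVP, gives this step a reaction energy of -44.8 kcal/mol. At ωB97M-V/def2-TZVP the median reaction energy for this step's class would be about -44 kcal/mol in place of -33.6 kcal/mol.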